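The bonds to be made and broken can be read from the drawing: `CC(C)O[C@@H:9]1[C:1](C)=[CH:6][O:5]1>>CC(C)O/[CH:9]=[C:1](\C)[CH:6]=[O:5]`. The reactant is a four-membered ring of one oxygen and three carbons, with one carbon-carbon double bond in it. Its ring atoms run C9, C1, C6, O5 and back to C9. C9 is the saturated ring carbon and a stereocentre as drawn; it bears a hydrogen and an isopropoxy group, whose oxygen stands next to the ring. C1 bears a methyl group and is joined to C6 by the double bond. C6 bears a hydrogen and is joined to the ring oxygen O5. O5-C9 breaks and opens the ring; no pair of atoms that was apart in the reactant becomes bonded. C6-C1 drops to a single bond, O5-C6 rises to a double bond and C1-C9 rises to a double bond. The product is an open-chain unsaturated aldehyde: O5 is now the carbonyl oxygen at C6, and C9 is an alkene carbon.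

This reaction's class has a card (a summary in numbers, counted over reactions of one class), which rests on 54 reactions of our own computing; each is, as drawn, a four-electron ring opening of a 2H-oxete; these reactions all start from a 2H-oxete with a group at position 2, the saturated carbon, a 3-methyl or 4-methyl-2H-oxete with a group at position 2, a 2-methyl-2H-oxete with a group at position 3 or 4, or a 2H-oxete with a trifluoromethyl group at position 4 and a group at position 2; of each the card counts the path that forms the new stereogenic double bond in the (E) form. The setting: electronic energy, ωB97M-V/def2-TZVP//B3LYP-D3(BJ)/def2-SVP, the gas phase; a barrier is measured from the minimum at the reactant end of the path. 21.2 kcal/mol is the card's median barrier, and 15.2 kcal/mol to 27.5 kcal/mol holds eight of ten of its barriers. On its own members, one left out at a time, the card's estimate errs by 3.9 kcal/mol on the mean and stays within two kcal/mol for 31% of them. Made without this reaction, the estimate is 21.3 kcal/mol. For this reaction the calculation gives a barrier of 14.6 kcal/mol. This barrier lies under the lower end of the span in which eight of ten of the card's barriers lie. The estimate stands 6.7 kcal/mol too high, which is larger than the 3.9 kcal/mol that the card errs by on the mean. At the saddle point, O5-C9: between 1.96 Å and 2.01 Å in eight of ten of the card's reactions, 1.98 Å by the card's estimate, 2.02 Å in the calculation.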